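`c1cncc([C:6](/[CH:3]=[CH:2]/COC[CH:4]=[CH2:9])=[CH2:1])c1`

Which bonds between C1, C2, C3, C4, C6 and C9 have to be made and broken in `c1cncc([C:6](/[CH:3]=[CH:2]/COC[CH:4]=[CH2:9])=[CH2:1])c1>>c1cncc([C:6]2=[CH:3][C@@H:2]3COC[C@H:4]3[CH2:9][CH2:1]2)c1`?

The step drawn here, read from left to right, is an intramolecular Diels-Alder reaction.

Two bonds form: C2-C4 and C1-C9. No bond breaks outright. C3-C6 rises to a double bond. C2-C3 drops to a single bond. C6-C1 drops to a single bond. C4-C9 drops to a single bond.

Which atoms make up the diene? The reactant `[CH2:9]=[CH:4]COC/[CH:2]=[CH:3]/[C:6](=[CH2:1])c1cccnc1` carries an unbroken chain of four carbons, C1, C6, C3 and C2, with double bonds at C1-C6 and C2-C3. C1 is a methylene end with two hydrogens. C6 bears a pyridine ring, joined through the ring carbon that stands one carbon away from the ring nitrogen. C3 bears one hydrogen. C2 bears one hydrogen and a methylene carbon of the tether.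

Which atoms make up the partner of the diene? C4 and C9 form a terminal vinyl group. C9 is a methylene end with two hydrogens. C4 bears one hydrogen and the other methylene carbon of the tether.

What links the two parts? Between C2 and C4 runs a chain of three atoms: a methylene carbon, an ether oxygen and a second methylene carbon. Diene and vinyl group therefore belong to one molecule.

What is new in the product `[CH:3]1=[C:6](c2cccnc2)[CH2:1][CH2:9][C@@H:4]2COC[C@@H:2]12`? A six-membered carbocycle runs through C6, C3, C2, C4, C9 and C1, and its one double bond is C3-C6, with the pyridine ring on C6. The old tether now closes a five-membered ring with oxygen in it, fused to the carbocycle at C2-C4. C2 and C4 are stereocentres, each bearing one hydrogen, and C1 and C9 are ring methylene carbons.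

In this class one molecule passes through the saddle point; level, geometries and harmonic frequencies: B3LYP-D3(BJ)/def2-SVP, gas phase; both barriers count from the reactant at its lowest located minimum.

The energy that vibrations keep at absolute zero, the zero-point energy, differs between starting point and saddle point: that difference is added.

21.1 kcal/mol in electronic energy, 21.7 kcal/mol with zero-point energy: a correction of +0.6 kcal/mol.

In the 338 reactions counted for this class the median correction is +0.8 kcal/mol, four in five from +0.4 kcal/mol to +1.1 kcal/mol.

Among these reactions a correction of +0.8 kcal/mol brought the electronic barrier to the one with zero-point energy, within a margin of 0.4 kcal/mol, in at least four cases in five.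

Here: 21.9 kcal/mol by the sum, 21.7 kcal/mol by the calculation: 0.2 kcal/mol apart, inside the margin.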